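What sits at the reacting atoms, straight from the drawing: `COC(=O)[N-:7][N+:5](C)=[CH2:1].CO/[CH:8]=[CH:2]/C>>COC(=O)[N:7]1[N:5](C)[CH2:1][C@H:8](OC)[C@H:2]1C`. The step drawn here, read from left to right, is a 1,3-dipolar cycloaddition of an azomethine imine to an alkene. The dipole is the three-atom chain C1, N5, N7. C1 is a bare methylene end, double-bonded to N5. N5 carries the formal positive charge and a methyl group. N7 carries the formal negative charge and a methoxycarbonyl group, attached through its carbonyl carbon. The alkene partner has a trans double bond between C8 and C2: C8 bears a methoxy group and one hydrogen, C2 bears a methyl group and one hydrogen. Two bonds form: C1-C8 joins the methylene end to the methoxy-bearing carbon, and N7-C2 joins the negatively charged nitrogen to the methyl-bearing carbon. C1-N5 drops to a single bond, and C8-C2 drops to a single bond. The product is an uncharged five-membered ring of two adjacent nitrogens and three carbons, with C8 and C2 as new stereocentres. The geometries come from B3LYP-D3(BJ)/def2-SVP; the barriers, electronic energies in the gas phase, count from the separated molecules. At B3LYP-D3(BJ)/def2-SVP this step's barrier is 3.3 kcal/mol, at ωB97M-V/def2-TZVP 9.4 kcal/mol: a move by +6.1 kcal/mol. In its class, 339 steps computed alike, the same change comes to +5.8 kcal/mol in the median and to between +4.4 kcal/mol and +7.4 kcal/mol in eight of ten: this step lies inside that span. For a next step of this class computed alike, add the class's median to its barrier at B3LYP-D3(BJ)/def2-SVP and allow 1.6 kcal/mol either way for the barrier at ωB97M-V/def2-TZVP: in the class itself that held for eight of ten or more of the steps. With nothing added this step's barriers at B3LYP-D3(BJ)/def2-SVP and at ωB97M-V/def2-TZVP lie 6.1 kcal/mol apart; with the median added the sum reads 9.1 kcal/mol and misses by 0.3 kcal/mol: within the allowance. None of the 339 steps counted is this step.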